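`C[c:3]1[n:8][n:6][cH:5][n:10][n:9]1.CC(C)(C)[C:2]#[CH:4]>>CC(C)(C)[C:2]1=[CH:4][C@@H:5]2[N:6]=[N:8][C@@:3]1(C)[N:9]=[N:10]2`

`C[c:3]1[n:8][n:6][cH:5][n:10][n:9]1.CC(C)[C:2]#[CH:4]>>CC(C)[C:2]1=[CH:4][C@H:5]2[N:6]=[N:8][C@:3]1(C)[N:9]=[N:10]2`

One class holds both reactions shown: taken from left to right as drawn, either one is a Diels-Alder reaction of an azine with an alkyne.

The single change between the two structures is the group on C2: a tert-butyl group in the tert-butyl member, an isopropyl group in the isopropyl member. On the left-hand side of each reaction stand two molecules. One is the same in both members: a six-membered ring of C3, N8, N6, C5, N10 and N9, with a methyl group on C3 and a hydrogen on C5. The other is a terminal alkyne, with C2 and C4 joined by a triple bond and a hydrogen on C4. On the right-hand side stands one bicyclic molecule, with C3 and C5 as its bridgeheads, joined by three bridges of two atoms each: C2 and C4, N8 and N6, N9 and N10. The new bonds are C3-C2 and C5-C4, and no pair of atoms bonded on the left-hand side is parted on the right-hand side. There, C2-C4 is a double bond, N8-N6 and N9-N10 are double bonds, and C3-N8, C3-N9, N6-C5 and N10-C5 are single bonds. The changed group sits on an atom whose bonds change: C2 is an alkyne carbon on the left-hand side and a ring carbon on the right-hand side.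

Either member's reaction energy is a difference between the separate, relaxed molecules of the two sides: right-hand side less left-hand side; the four reaction energies are electronic energies, computed for the gas phase; reaction energies are ranked with their signs, the more negative being the lower, and not ranked at 1.0 kcal/mol or less apart; structures are not part of the comparison: reactants and products are those optimised at B3LYP-D3(BJ)/def2-SVP for both levels.

At M06-2X/def2-TZVP, -32.4 kcal/mol is computed as the reaction energy of the tert-butyl member, -36.0 kcal/mol as that of the isopropyl member: a difference of 3.6 kcal/mol, and the isopropyl member lies lower.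

The reaction energies at ωB97M-V/def2-TZVP are -35.4 kcal/mol (the tert-butyl member) and -38.8 kcal/mol (the isopropyl member): the isopropyl member is lower in reaction energy by 3.4 kcal/mol.

Subtracting the tert-butyl member's reaction energy from the isopropyl member's gives the energy of a formal exchange: the isopropyl member's reaction forwards, the tert-butyl member's backwards.

As the level changes, the tert-butyl member's reaction energy shifts by -3.0 kcal/mol, the isopropyl member's by -2.8 kcal/mol; the difference reads -3.6 kcal/mol at M06-2X/def2-TZVP and -3.4 kcal/mol at ωB97M-V/def2-TZVP and so changes by 0.2 kcal/mol.

For this class the count runs over 100 pairs, which draw on 84 reactions: one reaction energy shifts by 3.1 kcal/mol and a pair's difference by 0.7 kcal/mol (median sizes); in eight pairs out of ten the difference changes by 1.0 kcal/mol at most; for the 82 pairs that can be ranked at M06-2X/def2-TZVP, the ranking at ωB97M-V/def2-TZVP is the same in 74, reversed in none and too close to call in 8; this pair is one of the pairs counted for the class.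

For one more pair from the class, take the difference as it stands at M06-2X/def2-TZVP and use that value at ωB97M-V/def2-TZVP: eight pairs out of ten stay within 1.0 kcal/mol; the ranking is kept in 74 of 82 ranked pairs; for a single reaction energy the median shift is 3.1 kcal/mol: at least twice a difference's 0.7 kcal/mol; agreement between the two settings is counted; the accuracy of either level is a separate matter.

For this pair the rule is off by 0.2 kcal/mol, a miss within the 1.0 kcal/mol that covers eight pairs in ten; and the isopropyl member keeps the lower reaction energy from M06-2X/def2-TZVP to ωB97M-V/def2-TZVP.

How often such an estimate holds was counted on some computed cases of the class; for further cases it may hold less often.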